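In `Clc1ccc([C:8]#[N+:3][S-:9])cc1.CC(=O)O[CH:2]=[CH2:1]>>CC(=O)O[C@@H:2]1[C:8](c2ccc(Cl)cc2)=[N:3][S:9][CH2:1]1` a para-chlorophenyl ring sits on C8, an acetyloxy group sits on C2 through its ester oxygen, and C1 is a methylene end bearing two hydrogens. C2 also bears one hydrogen, and S9 carries a single neighbour, N3. The chain of C8, N3 and S9 is the three-atom unit of the nitrile sulfide `[S-:9][N+:3]#[C:8]c1ccc(Cl)cc1`, drawn with a triple bond between C8 and N3, a formal positive charge on N3 and a formal negative charge on S9. The chlorine stands para to C8 on the aryl ring. The alkene `[CH2:1]=[CH:2]OC(C)=O` is vinyl acetate: its double bond joins C2 and C1, and the ester oxygen on C2 links that carbon to an acetyl group. The step drawn here, read from left to right, is a 1,3-dipolar cycloaddition of a nitrile sulfide to an alkene.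

Atom by atom, the step joins the two ends of the three-atom unit to the two alkene carbons. At one end, the new bond C8-C2 forms, linking the aryl-bearing carbon to the oxygen-bearing carbon. At the other end, the new bond S9-C1 forms, linking sulfur to the methylene end. Two bonds form in this way, and the two partners become one molecule. The bond C8-N3 drops to a double bond, and the bond C2-C1 drops to a single bond. The product `CC(=O)O[C@H:2]1[CH2:1][S:9][N:3]=[C:8]1c1ccc(Cl)cc1` holds a five-membered ring, and the formal charges of the nitrile sulfide are absent from it. Going round that ring from C2, one meets C8, N3, S9 and C1, and then C2 again. The two substituted ring carbons, C8 and C2, are therefore neighbours, and the methylene carbon C1 stands between C2 and sulfur. C2 now holds four different groups, namely hydrogen, the ester oxygen, C8 and C1, and the product is drawn with one defined configuration at that carbon. C8 keeps its aryl ring and C2 keeps its ester oxygen, and the carbon-chlorine bond and the acetyl group are carried through as drawn.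

Energies are electronic, at B3LYP-D3(BJ)/def2-SVP in the gas phase, counted from the complex of the two partners; how far a bond has come means the share made of its change in Wiberg bond order between the path's two ends. 15.1 kcal/mol up to the saddle point, -34.8 kcal/mol from end to end of the path. The saddle point has C8-C2 at 2.26 Å (bond order 0.29) and S9-C1 at 2.65 Å (bond order 0.29). There the two forming bonds have come 30% of their way on the mean; in its class, 410 steps computed alike, the median is 27% and eight of ten lie between 22% and 32%: this step lies inside that span. Of these steps the half with a reaction energy of -33.6 kcal/mol or under has its saddle points at a median of 26%, the other half at 29%: in this class the bonds have come less far at the saddle points of the more downhill steps; this step is of the more downhill half. Beside two other classes computed alike, from the most downhill on, each with its median reaction energy and the median of how far the bonds have come at its saddle points: this step's class, 410 steps: -33.6 kcal/mol, 27%; a [2+2] cycloaddition of a ketene with a carbonyl compound to a beta-lactone, 342 steps: -30.7 kcal/mol, 34%; a loss of dihydrogen from a five-membered ring (a 1,4-elimination across the ring), 128 steps: +10.1 kcal/mol, 47%. Eight of ten or more of the steps of this step's class keep within 5 points of its median; allow for as much on a next step of the class; less far the more downhill that next step is. With the geometries unchanged, a better level, ωB97M-V/def2-TZVP, gives this step a reaction energy of -45.0 kcal/mol. At ωB97M-V/def2-TZVP the median reaction energy for this step's class would be about -44 kcal/mol in place of -33.6 kcal/mol.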